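`CCOC(=O)[C@@:3](C1CC1)([C:7](=[O:6])[O-:2])[N+:5](=O)[O-]`

As drawn, C3 carries four groups: an ethyl ester, a cyclopropyl ring, a nitro group bound through N5, and a carboxylate whose carbon is C7, with O2 and O6 attached to it. The formal negative charge of the carboxylate stands on O2. The reaction is `CCOC(=O)[C@@:3](C1CC1)([C:7](=[O:6])[O-:2])[N+:5](=O)[O-]>>CCOC(=O)[C:3](C1CC1)=[N+:5]([O-])[O-].[C:7](=[O:6])=[O:2]`. On the right, C7-C3 breaks and C7 departs with both of its oxygens. O2-C7 rises to a double bond, C3-N5 rises to a double bond, and the double bond from N5 to oxygen drops to a single bond in the same step. The step drawn here, read from left to right, is a loss of carbon dioxide from a nitroacetate anion.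

From the structures one would expect the electron pair of C3-C7 to stay on C3 and to spread into the nitro group, with the ester group adding further stabilization. The forecaster reasoned that so well stabilized an anion should make the cleavage easier. It thought that a very stable linear departing molecule should help as well. For the reaction energy, the forecaster reasoned that the new carbon-nitrogen pi bond and the extra pi bond of the departing molecule would repay the lost carbon-carbon bond. It argued that splitting a charged species into a neutral molecule and a delocalized anion would bring a further electronic gain. The forecaster expected the continuum to solvate the localized carboxylate better than the delocalized anion, which would trim that gain. On balance the forecaster expected the step to run downhill.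

For the numbers that come next, the level is ωB97M-V/def2-TZVP//B3LYP-D3(BJ)/ma-def2-SVP (with p functions on hydrogen) in a conductor-like polarizable continuum model of water, the energies are given in electronic energy and a barrier is counted from the reactant at its lowest located minimum, unless something else is named; the geometries were optimised in that medium too. The loss of carbon dioxide faces a barrier that comes to 15.4 kcal/mol in electronic energy above the reactant at its lowest located minimum at ωB97M-V/def2-TZVP//B3LYP-D3(BJ)/ma-def2-SVP (with p functions on hydrogen) in a conductor-like polarizable continuum model of water. The blind forecast of 17.0 kcal/mol for the barrier in electronic energy above the reactant at its lowest located minimum at ωB97M-V/def2-TZVP//B3LYP-D3(BJ)/ma-def2-SVP (with p functions on hydrogen) in a conductor-like polarizable continuum model of water proved 1.6 kcal/mol too high, which counts as a hit.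

This electronic figure is one of several that belong to the same saddle point. With zero-point energy included, the step has a barrier that comes to 13.9 kcal/mol in electronic energy with zero-point energy above the reactant at its lowest located minimum at ωB97M-V/def2-TZVP//B3LYP-D3(BJ)/ma-def2-SVP (with p functions on hydrogen) in a conductor-like polarizable continuum model of water. Enthalpy comes next, with a barrier that comes to 14.0 kcal/mol in enthalpy above the reactant at its lowest located minimum at ωB97M-V/def2-TZVP//B3LYP-D3(BJ)/ma-def2-SVP (with p functions on hydrogen) in a conductor-like polarizable continuum model of water. The harmonic treatment of free energy gives a barrier that comes to 12.9 kcal/mol in free energy (harmonic, 1 atm) above the reactant at its lowest located minimum at ωB97M-V/def2-TZVP//B3LYP-D3(BJ)/ma-def2-SVP (with p functions on hydrogen) in a conductor-like polarizable continuum model of water. Treating the low modes after Grimme brings a barrier that comes to 13.4 kcal/mol in free energy (low modes after Grimme, 1 atm) above the reactant at its lowest located minimum at ωB97M-V/def2-TZVP//B3LYP-D3(BJ)/ma-def2-SVP (with p functions on hydrogen) in a conductor-like polarizable continuum model of water. The standard state of a solute's free energy is the reference concentration or pressure at which each dissolved species is counted. At the molar reference, the harmonic treatment shows a barrier that comes to 12.9 kcal/mol in free energy (harmonic, 1 M) above the reactant at its lowest located minimum at ωB97M-V/def2-TZVP//B3LYP-D3(BJ)/ma-def2-SVP (with p functions on hydrogen) in a conductor-like polarizable continuum model of water. The Grimme treatment at that reference shows a barrier that comes to 13.4 kcal/mol in free energy (low modes after Grimme, 1 M) above the reactant at its lowest located minimum at ωB97M-V/def2-TZVP//B3LYP-D3(BJ)/ma-def2-SVP (with p functions on hydrogen) in a conductor-like polarizable continuum model of water.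

The same geometries can also be taken to other functionals. Side by side, the barrier in electronic energy above the reactant at its lowest located minimum in a conductor-like polarizable continuum model of water, always with the saddle point and the minima on both sides as optimised at B3LYP-D3(BJ)/ma-def2-SVP (with p functions on hydrogen), comes to 11.3 kcal/mol at B3LYP-D3(BJ)/ma-def2-SVP (with p functions on hydrogen), 13.8 kcal/mol at M06-2X/def2-TZVP, 11.8 kcal/mol at PBE0-D3(BJ)/def2-TZVP and 15.4 kcal/mol at ωB97M-V/def2-TZVP.

The surrounding medium remains. For the first continuum, going from the gas phase to a conductor-like polarizable continuum model of water at B3LYP-D3(BJ)/ma-def2-SVP (with p functions on hydrogen), both on the geometries optimised in a conductor-like polarizable continuum model of water, in electronic energy, raises the barrier, counted from the reactant at its lowest located minimum, by 9.1 kcal/mol. Going from the gas phase to a conductor-like polarizable continuum model of acetonitrile at B3LYP-D3(BJ)/ma-def2-SVP (with p functions on hydrogen), both on the geometries optimised in a conductor-like polarizable continuum model of water, in electronic energy, raises the barrier, counted from the reactant at its lowest located minimum, by 9.0 kcal/mol. Going from the gas phase to a conductor-like polarizable continuum model of dichloromethane at B3LYP-D3(BJ)/ma-def2-SVP (with p functions on hydrogen), both on the geometries optimised in a conductor-like polarizable continuum model of water, in electronic energy, raises the barrier, counted from the reactant at its lowest located minimum, by 8.1 kcal/mol.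

Where the step leads is the last question. The path closes with a 3.8 kcal/mol reaction energy in electronic energy between the minima at the two ends of the path at ωB97M-V/def2-TZVP//B3LYP-D3(BJ)/ma-def2-SVP (with p functions on hydrogen) in a conductor-like polarizable continuum model of water. The geometry's own functional gives a 0.5 kcal/mol reaction energy in electronic energy between the minima at the two ends of the path at B3LYP-D3(BJ)/ma-def2-SVP (with p functions on hydrogen) in a conductor-like polarizable continuum model of water. The step also has a 7.8 kcal/mol reaction energy in electronic energy between the separate, relaxed molecules of the two sides at ωB97M-V/def2-TZVP//B3LYP-D3(BJ)/ma-def2-SVP (with p functions on hydrogen) in a conductor-like polarizable continuum model of water. The blind forecast of -9.0 kcal/mol for the reaction energy in electronic energy between the separate, relaxed molecules of the two sides at ωB97M-V/def2-TZVP//B3LYP-D3(BJ)/ma-def2-SVP (with p functions on hydrogen) in a conductor-like polarizable continuum model of water proved 16.8 kcal/mol too low.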